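Notes to self, starting from the drawing. In `c1ccc(-[c:9]2[n:8][cH:5][cH:1][n:7][n:3]2)cc1` the phenyl group sits on C9, flanked by N3 and N8. C1, the other reacting ring carbon, carries a hydrogen and has N7 and C5 as neighbours. In `[CH2:10]=[CH:2][Se]C` the methylselanyl group sits on C2, and C10 is the methylene end. The ring of the first partner has six members, three of them nitrogens. The whole step as drawn: `c1ccc(-[c:9]2[n:8][cH:5][cH:1][n:7][n:3]2)cc1.C[Se][CH:2]=[CH2:10]>>C[Se][C@@H:2]1[C@H:1]2[CH:5]=[N:8][C@:9](c3ccccc3)([N:3]=[N:7]2)[CH2:10]1`.

The step drawn here, read from left to right, is a Diels-Alder reaction of an azine with an alkene.

Two bonds form, C9-C10 and C1-C2. In the drawn product, N3-N7 is a double bond in the bridge between C9 and C1, and N8-C5 is a double bond too, while the alkene's C2-C10 has dropped to a single bond.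

The forecaster reasoned that the methylselanyl group would push electron density onto C10, making it the nucleophilic end of the alkene. It mistook C9, sitting between two ring nitrogens, for the most electrophilic ring carbon, which in a triazine of this kind is C5. So the forecaster expected C9-C10 to change before C1-C2. The forecaster thought the phenyl group on C9 would stabilise the ring somewhat, and it thought selenium would be a weaker donor than oxygen or nitrogen. The forecaster inferred a figure for the barrier from these two points. The forecaster expected one stage, with both bonds forming in one continuous motion. It expected a central transition state, since the ring would have to be substantially disrupted before the product geometry was reached.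

Now the path. Barriers are counted from the complex of the two partners; unless something else is named they are given in electronic energy, in the gas phase, at B3LYP-D3(BJ)/def2-SVP. By bond order is meant the Wiberg bond order in the IAO basis.

The two carbon pairs to watch are C9-C10 and C1-C2: at 51% of the stretch of the path in which the bonds change the electronic energy at B3LYP-D3(BJ)/def2-SVP in the gas phase is 26.5 kcal/mol above the complex of the two partners, with C9-C10 at 2.11 Å (bond order 0.39), C1-C2 at 2.17 Å (0.36).

Where does the transition state lie? The transition state lies at 56% of the stretch of the path in which the bonds change. The blind forecast that the transition state would be central holds: the two forming bonds have made 46% of their change in bond order at the transition state, on average: by that measure (under 40% early, over 60% late) it is central; where it lies on the way, in per cent of the stretch, is another measure.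

How high is the saddle point? The calculation gives a barrier in electronic energy above the complex of the two partners at ωB97M-V/def2-TZVP//B3LYP-D3(BJ)/def2-SVP in the gas phase that comes to 27.1 kcal/mol. Beside it stands a barrier in electronic energy above the complex of the two partners at B3LYP-D3(BJ)/def2-SVP in the gas phase that comes to 26.7 kcal/mol. The blind forecast of 22.0 kcal/mol for the barrier in electronic energy above the complex of the two partners at B3LYP-D3(BJ)/def2-SVP in the gas phase came out 4.7 kcal/mol too low.

On the shape of the profile, the blind forecast that the path would run in one stage holds: the path has a single stage.

And the sequence of the two new bonds? C9-C10 reaches half of its change at 57% of the stretch of the path in which the bonds change; C1-C2 reaches half of its change at 60% of that stretch. The blind forecast that C9-C10 would change before C1-C2 along the path stays open: the calculation does not settle it.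

Then C9-C10 and C1-C2 once more: at 98% of the stretch of the path in which the bonds change the electronic energy at B3LYP-D3(BJ)/def2-SVP in the gas phase is 4.3 kcal/mol above the complex of the two partners, with C9-C10 at 1.66 Å (bond order 0.87), C1-C2 at 1.68 Å (0.88).

The point at 98% of that stretch is not the path's end: its energy stands 5.5 kcal/mol above the minimum at the product end of the path. In the calculation the step has a reaction energy of -1.2 kcal/mol in electronic energy between the minima at the two ends of the path at B3LYP-D3(BJ)/def2-SVP in the gas phase. With the geometries unchanged, a better level, ωB97M-V/def2-TZVP, gives this step a reaction energy of -8.8 kcal/mol.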